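Which bonds have to be made and broken to get from the left side to the right side of `[H]/N=[C:9](/N)[CH:5](C)/[N:1]=[CH:6]/C>>C[C-:6]=[N+:1]=[CH:5]C.[H]/N=[CH:9]/N`?

C9-H6 forms, while C6-H6 and C5-C9 break. A carbon-hydrogen bond forms, a carbon-carbon bond breaks, a carbon-hydrogen bond breaks and a carbon-nitrogen single bond becomes a double bond: this step and the other members of its class, steps that start from one molecule, taken from two public data sets and computed anew, share this pattern of bonds. For the class it counts which bonds change and which of them share an atom, nothing else in the molecule; no member has more than 9 non-hydrogen atoms.

Let us take the starting molecule atom by atom. It is one open-chain molecule, uncharged as drawn. C5 is a saturated carbon with four neighbours: a hydrogen, a methyl group, N1 and C9. C9 is the central carbon of an amidine group: it has a double bond to a nitrogen that bears one hydrogen, and a single bond to an amino nitrogen. N1 is joined to C5 by a single bond and to C6 by a double bond. C6 carries a methyl group and H6, the hydrogen that ends up on C9.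

One molecule gives two. The amidine group comes away as a molecule of its own, `[H]/N=[CH:9]/N`, in which C9 bears the former H6 where C5 stood. The other product is `C[C-:6]=[N+:1]=[CH:5]C`, a chain of C6, N1 and C5 in which C5-N1 rises to a double bond. N1 now bears two double bonds and a formal positive charge. C6, with H6 gone, bears a formal negative charge, and C5 has three neighbours: its hydrogen, its methyl group and N1.

Measured from the minimum at the reactant end of the path, the two barriers share one level, B3LYP-D3(BJ)/def2-SVP, which also gave geometries and harmonic frequencies; the gas counts as ideal, 1 atm, 298.15 K; in this class one molecule passes through the saddle point. Three terms lead from the electronic barrier to the free energy of activation: zero-point energy, thermal enthalpy, and minus the temperature times the entropy, each as a change. This step's barrier goes from 69.1 kcal/mol in electronic energy to 64.6 kcal/mol in free energy: by -4.5 kcal/mol. Among 38 steps of this class the correction runs from -7.3 kcal/mol to -3.7 kcal/mol in four cases of five, with -5.9 kcal/mol as its median; the step told here lies inside that range. With only the electronic barrier of a further step in hand: take off 5.9 kcal/mol, keep 2.2 kcal/mol as margin; at least four of five counted steps lay inside. Here: 63.2 kcal/mol with the median correction, 64.6 kcal/mol by the calculation: 1.4 kcal/mol apart, inside the margin.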